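Start with what hangs on the reacting atoms. In `Fc1ccc([C:2]#[N+:1][CH2-:6])cc1`, C2 carries a para-fluorophenyl ring and a triple bond to N1. N1 carries the formal positive charge and is bonded to C6, a methylene end with two hydrogens and the formal negative charge. In `COC[C:5]#[N:3]`, C5 carries a methoxymethyl group and a triple bond to N3, and the oxygen of that group stands two bonds away from C5. N3 is the terminal nitrogen of this partner and has nothing else on it. The reaction as drawn is `Fc1ccc([C:2]#[N+:1][CH2-:6])cc1.COC[C:5]#[N:3]>>COC[C:5]1=[N:3][CH2:6][N:1]=[C:2]1c1ccc(F)cc1`. The step drawn here, read from left to right, is a 1,3-dipolar cycloaddition of a nitrile ylide to a nitrile.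

The product, `COC[C:5]1=[N:3][CH2:6][N:1]=[C:2]1c1ccc(F)cc1`, is one neutral molecule made from both partners. It contains a five-membered ring. The atoms of that ring, in order, are C2, C5, N3, C6 and N1. C2-C5 is a new single bond, joining the aryl-bearing carbon of the ylide to the nitrile carbon. C6-N3 is the other new single bond, joining the methylene end to the nitrile nitrogen. C5-N3, a triple bond in the nitrile, is drawn as a double bond in the product. The triple bond of the ylide is likewise drawn as a double bond there. Each of the two triple bonds has lost one of its three bonds, and the formal charges on N1 and C6 are gone. C6 is now a ring methylene with a nitrogen on each side.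

The energies are electronic, in the gas phase; the geometries come from B3LYP-D3(BJ)/def2-SVP and stay the same at both levels; reaction energies are differences between the separate, relaxed molecules of the two sides. This step's reaction energy reads -61.9 kcal/mol at M06-2X/def2-TZVP and -66.0 kcal/mol at ωB97M-V/def2-TZVP; that is a shift of -4.1 kcal/mol. Over 39 counted steps of this class, the median shift is -3.8 kcal/mol and eight of ten fall between -4.1 kcal/mol and -3.3 kcal/mol; this step, one of those counted, lies at the lower end of that span. For a further step of this class, its reaction energy at M06-2X/def2-TZVP less 3.8 kcal/mol stands for the one at ωB97M-V/def2-TZVP; 0.5 kcal/mol is the margin, as far as that span reaches from the median; it is the shift's spread that the margin measures: how near either level comes to the true value is another matter. This step by the rule: -61.9 kcal/mol less 3.8 kcal/mol comes to -65.7 kcal/mol; at ωB97M-V/def2-TZVP the calculation gives -66.0 kcal/mol; the difference, 0.3 kcal/mol, is inside the margin.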